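`CO[C:9]1=[N:5][C@H:8](c2ccc(Cl)cc2)[CH2:7]1>>CO[C:9](/[N:5]=[CH:8]/c1ccc(Cl)cc1)=[CH2:7]`

`CO[C:9]1=[N:5][C@H:8](C2OCCO2)[CH2:7]1>>CO[C:9](/[N:5]=[CH:8]/C1OCCO1)=[CH2:7]`

As drawn, from left to right, either reaction is a four-electron ring opening of a 1-azetine.

One group separates the two drawings, and it sits on C8. In the 4-chlorophenyl member it is a benzene ring with chlorine para to the point of attachment. In the 1,3-dioxolan-2-yl member it is a saturated five-membered ring holding two oxygens, attached through the carbon between them. Everything else is shared. Each starting material is a four-membered ring of one nitrogen and three carbons. Going round it, C9 carries a methoxy group and is double-bonded to N5, N5 is bonded to the stereocentre C8, C8 is bonded to the methylene carbon C7, and C7 closes the ring back to C9. The one bond that breaks is C7-C8, and no new bond forms between atoms that were apart. C9-N5 drops to a single bond, C7-C9 rises to a double bond and N5-C8 rises to a double bond. C8, the carbon bearing the changed group, is one end of the breaking bond and one end of the new double bond to N5. Each product is an open chain: a methylene end at C7, the methoxy group still on C9, N5 in the middle, and C8 at the other end carrying one hydrogen and the changed group.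

Every barrier below is computed at B3LYP-D3(BJ)/def2-SVP in the gas phase; a barrier means, for both members, the height above the reactant at its lowest located minimum; two barriers that lie 1.0 kcal/mol or less apart count as too close to call; the geometries come from B3LYP-D3(BJ)/def2-SVP for both kinds of energy, the harmonic frequencies from the same level; 298.15 K and 1 atm, ideal gas, are the conditions of the free energies.

In electronic energy the calculation gives 28.4 kcal/mol for the 4-chlorophenyl member and 38.1 kcal/mol for the 1,3-dioxolan-2-yl member, a gap of 9.7 kcal/mol with the 4-chlorophenyl member as the lower.

In free energy the barrier is 27.2 kcal/mol for the 4-chlorophenyl member and 35.6 kcal/mol for the 1,3-dioxolan-2-yl member: the 4-chlorophenyl member has the lower one, by 8.4 kcal/mol.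

Going from electronic energy to free energy, the barrier of the 4-chlorophenyl member moves by -1.2 kcal/mol, that of the 1,3-dioxolan-2-yl member by -2.5 kcal/mol; the 1,3-dioxolan-2-yl member's barrier less the 4-chlorophenyl member's makes a gap of +9.7 kcal/mol before the change and of +8.4 kcal/mol after, a move of 1.3 kcal/mol.

Among 399 counted pairs that 336 reactions of the class form, by size, the median move is 1.6 kcal/mol for a barrier and 0.3 kcal/mol for a gap, and eight gaps of ten move by 0.7 kcal/mol or less; where the gap is called in electronic energy, in 266 pairs, the order holds in free energy in 251, turns in none and is too close to call in 15; the count holds this pair too.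

With a further pair of the class in view, the gap in electronic energy stands for the gap in free energy, give or take 0.7 kcal/mol in eight cases of ten; against a gap's 0.3 kcal/mol, a barrier's own median move is 1.6 kcal/mol: twice as much or more; the 0.7 kcal/mol comes from the spread of the gaps' moves and holds nothing of the error of the harmonic treatment.

The gap of this pair moves by 1.3 kcal/mol, which lies beyond the 0.7 kcal/mol of eight in ten; and the order stands: the lower barrier is the 4-chlorophenyl member's in electronic energy and in free energy.

How often such an estimate holds was counted on some computed cases of the class; for further cases it may hold less often.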